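Which bonds have to be made, and which broken, in `N#CC[N:7]=[N+:2]=[N-:8].COC[C:5]#[CH:1]>>COC[c:5]1[n:8][n:2][n:7](CC#N)[cH:1]1`?

The step drawn here, read from left to right, is a 1,3-dipolar cycloaddition of an azide to an alkyne.

N7-C1 and N8-C5 are the two bonds that form, and each joins an end of the azide to an end of the alkyne. No bond is drawn as breaking. N2-N8, drawn double in the azide, and C1-C5, drawn triple in the alkyne, remain between the same atoms and become bonds of the new ring.

What is the azide? It is `N#CC[N:7]=[N+:2]=[N-:8]`, a chain of three nitrogens. N7 is the inner end of that chain and is bonded to a methylene carbon, which in turn carries the cyano group. N2 in the middle has a formal positive charge, and N8 at the outer end has a formal negative charge.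

What is the alkyne? It is `[CH:1]#[C:5]COC`, with its triple bond at the end of the chain. C1 is the terminal carbon and carries a hydrogen. C5 carries a methylene carbon, and that carbon is joined to an ether oxygen with a methyl group on it.

Which ends meet? N7, the nitrogen with the substituent, bonds to C1, the carbon with the hydrogen. N8, the bare end of the azide, bonds to C5, the carbon with the side chain.

What is new in `COC[c:5]1[cH:1][n:7](CC#N)[n:2][n:8]1`? It has a triazole ring of five atoms, closed by N7-C1 and N8-C5, and the formal charges of the azide are gone. N7 bears the cyanomethyl group, C1 its hydrogen and C5 the methoxymethyl group, while N2 and N8 carry nothing outside the ring.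

Counted from the separated molecules: electronic energies, gas phase, geometries from B3LYP-D3(BJ)/def2-SVP throughout. The barrier of this step: 12.0 kcal/mol at B3LYP-D3(BJ)/def2-SVP; 17.8 kcal/mol at ωB97M-V/def2-TZVP; the move, +5.8 kcal/mol. Among the 131 steps of its class computed alike the median move is +5.8 kcal/mol; between +5.1 kcal/mol and +6.7 kcal/mol lie eight of ten: this step lies inside that span. Add the class's median to a barrier at B3LYP-D3(BJ)/def2-SVP: in eight of ten or more of these steps the sum lay within 0.9 kcal/mol of the barrier at ωB97M-V/def2-TZVP; on a next step of the class allow for as much. For this step too the sum came within the allowance: 17.8 kcal/mol, 0.0 kcal/mol from its barrier at ωB97M-V/def2-TZVP; taken as it is, the barrier at B3LYP-D3(BJ)/def2-SVP misses that at ωB97M-V/def2-TZVP by 5.8 kcal/mol; this step is itself among the 131 steps counted.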